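Student: How close can somebody get to the barrier and the transition state of this fragmentation from the drawn structures alone?

Tutor: Let us begin with what the forecaster had in hand. It saw the reaction `CCO[C@H:3]([CH:6]=[O:5])[CH3:7]>>[O+:5]#[C-:6].CCO[CH:3]=[CH2:7].[H][H]`, the list of bonds that change, and the method to be used. It saw no energy, no length and no bond order from the calculation.

The drawing itself says a good deal. The reactant `CCO[C@@H:3]([CH3:7])[CH:6]=[O:5]` carries a formyl group on C3, an ethoxy group on the same carbon, and a methyl group whose carbon is C7. Three fragments leave the scene: carbon monoxide `[C-:6]#[O+:5]`, the vinyl ether `[CH2:7]=[CH:3]OCC` and dihydrogen `[H][H]`. To get there, C3-C6 breaks, C6-H6 breaks and C7-H7 breaks, while H7-H6 forms. The reacting atoms C3, C6, H6, H7 and C7 make a ring of five.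

Now the forecast. The forecaster reasoned that three strong bonds would have to be weakened at once. It reasoned that the payback from the new dihydrogen bond and from carbon monoxide should arrive only near the end of the path. The forecaster thought that the lone pair of the ethoxy oxygen could help somewhat by supporting the alkene growing between C3 and C7. On balance it expected a barrier above the range of ordinary thermal chemistry.

For the geometry, the forecaster pictured C3-C6 as stretched beyond a normal single bond, yet it expected that bond to be still short of full separation. The two hydrogens should already be close to one another, and their distance was expected to be somewhat longer than in free dihydrogen. The forecaster reasoned that the new bond would be partly made while the old ones were partly broken, so it expected a transition state in the middle of the path.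

Then the calculation. On the course of the reaction, the path runs in one stage, and along the path C6-H6 and C7-H7 change together. The starting geometry has C3-C6 at 1.53 Å at the reactant end of the path, C6-H6 at 1.13 Å and C7-H7 at 1.10 Å. At the saddle point the calculation gives H7-H6 at 0.96 Å and C6-H6 at 1.57 Å and C7-H7 at 1.48 Å and C3-C6 at 2.24 Å at the transition state. For reference, the finished dihydrogen has H7-H6 at 0.76 Å at the product end of the path.

Lengths are one view of the ring, and bond orders are another. A word on terms: by bond order is meant the Wiberg bond order in the IAO basis, by charge the IAO charge, at B3LYP-D3(BJ)/def2-SVP. The calculation finds a C3-C6 bond order of 0.32 at the transition state and an H7-H6 bond order of 0.47. The two bonds that are to become a double and a triple bond show a C3-C7 bond order of 1.41 and a C6-O5 bond order of 2.26. As a single figure for the ring, on average the four forming and breaking bonds stand at 58% of their change in bond order.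

That leaves the height of the climb. As for the convention, what follows is electronic energy at ωB97M-V/def2-TZVP on geometries from B3LYP-D3(BJ)/def2-SVP in the gas phase wherever nothing else is named, with each barrier counted from the minimum at the reactant end of the path. From the calculation, the same saddle point gives a barrier in electronic energy above the minimum at the reactant end of the path in the gas phase of 72.2 kcal/mol at B3LYP-D3(BJ)/def2-SVP, 77.8 kcal/mol at M06-2X/def2-TZVP and 77.8 kcal/mol at ωB97M-V/def2-TZVP. The way to the three fragments comes with a reaction energy of 34.6 kcal/mol in electronic energy between the minima at the two ends of the path at ωB97M-V/def2-TZVP//B3LYP-D3(BJ)/def2-SVP in the gas phase.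

Now we can go through the guesses one at a time. On the barrier, the blind forecast of 80.0 kcal/mol for the barrier in electronic energy above the minimum at the reactant end of the path at ωB97M-V/def2-TZVP//B3LYP-D3(BJ)/def2-SVP in the gas phase came out 2.2 kcal/mol too high. On the distance between the two hydrogens, the blind forecast of 1.02 Å for H7-H6 at the transition state came out 0.06 Å too long, which counts as a hit. On the carbon-carbon bond that lets carbon monoxide go, the forecast of 2.05 Å for C3-C6 came out 0.19 Å too short. On where the saddle point stands along the path, the blind forecast that the transition state would be central holds: the transition state is central.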